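`COC(=O)[CH-:6][N+:2](=O)[O-].CC/[CH:1]=[CH:8]/[CH:7]=[O:4]`

C6-C1 is the one bond that has to be made here, and nothing else is drawn as forming. Nor is any bond drawn as breaking outright. Look at the drawing before believing that: `COC(=O)[CH-:6][N+:2](=O)[O-].CC/[CH:1]=[CH:8]/[CH:7]=[O:4]>>CC[C@@H:1]([C@@H:6](C(=O)OC)[N+:2](=O)[O-])/[CH:8]=[CH:7]/[O-:4]`. The other changes lie along the chain: C1-C8 drops to a single bond, C8-C7 rises to a double bond and C7-O4 drops to a single bond. The step drawn here, read from left to right, is a conjugate addition to an unsaturated carbonyl compound.

Check the atoms one by one. On the left of the arrow, C6 is the carbon with the formal negative charge, and it carries the ester group and the nitro group, whose nitrogen is N2. C1 carries the ethyl group and is bonded to C8. C8 is bonded to C7, the carbonyl carbon, and O4 is the oxygen of that carbonyl. On the right of the arrow, C6 is bonded to C1 and the formal negative charge stands on O4. Leave the nitro group's own formal charges aside: they are drawn alike on both sides. So the negative charge of C6 starts on that carbon and the drawing ends with one on O4.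

A drawing gives connectivity, and cost has to come from the calculation, whose terms come first: what follows is electronic energy at B3LYP-D3(BJ)/ma-def2-SVP (with p functions on hydrogen) in a conductor-like polarizable continuum model of dimethyl sulfoxide wherever nothing else is named, with each barrier counted from the complex of the two partners; the geometries were optimised in that medium too. For the progress of a bond, the bond orders are of Wiberg's kind, in the IAO basis. Along the path the bonds change in one stage.

Start with the pair that has to join, C6 and C1. How far apart do they stand at the first point worth checking, and what does that point cost? 23% into the stretch of the path in which the bonds change, the electronic energy at B3LYP-D3(BJ)/ma-def2-SVP (with p functions on hydrogen) in a conductor-like polarizable continuum model of dimethyl sulfoxide stands at 8.4 kcal/mol above the complex of the two partners; C6-C1 is 2.42 Å long (bond order 0.13). C6-C1 stays the bond to watch. At what point of the stretch does it pass the middle of its change? C6-C1 reaches half of its change at 54% of the stretch of the path in which the bonds change. Where does the transition state lie? The transition state comes at 57% of that stretch. By the measure of bond change, what kind of transition state is it? Judged by how far the bond change has come at the transition state, 55% (under 40% early, over 60% late), the transition state is central; the per cent of the stretch says where it lies on the way, which is another measure. How high does it stand? The calculation gives a barrier of 14.6 kcal/mol in electronic energy above the complex of the two partners at B3LYP-D3(BJ)/ma-def2-SVP (with p functions on hydrogen) in a conductor-like polarizable continuum model of dimethyl sulfoxide. Beside it stands a barrier of 16.4 kcal/mol in electronic energy above the complex of the two partners at ωB97M-V/def2-TZVP//B3LYP-D3(BJ)/ma-def2-SVP (with p functions on hydrogen) in a conductor-like polarizable continuum model of dimethyl sulfoxide.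

Now C6 and C1 again, on the other side of the saddle. How long is C6-C1 there, and what is its bond order? 99% into the stretch of the path in which the bonds change, the electronic energy at B3LYP-D3(BJ)/ma-def2-SVP (with p functions on hydrogen) in a conductor-like polarizable continuum model of dimethyl sulfoxide stands at 9.8 kcal/mol above the complex of the two partners; C6-C1 is 1.60 Å long (bond order 0.88). For the whole step the calculation finds an 8.1 kcal/mol reaction energy in electronic energy between the minima at the two ends of the path at B3LYP-D3(BJ)/ma-def2-SVP (with p functions on hydrogen) in a conductor-like polarizable continuum model of dimethyl sulfoxide.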